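`C[C:9]#[N+:7][O-:3].C[C:4](c1ncco1)=[S:6]`

Ring to track: five atoms, C9, N7, O3, C4 and S6, three from one molecule and two from the other. The reaction as drawn: `C[C:9]#[N+:7][O-:3].C[C:4](c1ncco1)=[S:6]>>C[C:9]1=[N:7][O:3][C@:4](C)(c2ncco2)[S:6]1`. The step drawn here, read from left to right, is a 1,3-dipolar cycloaddition of a nitrile oxide to a thiocarbonyl group. The left side has two molecules. The nitrile oxide carries a methyl group on C9, with a triple bond from C9 to N7 and a single bond from N7 to O3; N7 has a formal plus and O3 a formal minus. In the thioketone, C4 is double-bonded to S6. C4 also bears a methyl group and an oxazole ring, attached through the ring carbon that lies between the oxazole nitrogen and oxygen. The right side has one molecule, in which the five tracked atoms form a closed ring. Two new bonds appear: C9-S6 forms, joining the nitrile oxide carbon to sulfur, and O3-C4 forms, joining the oxygen to the thiocarbonyl carbon. C9-N7 drops to a double bond, and S6-C4 drops to a single bond. Both of these links remain on the right side, and the drawing shows no link between two atoms broken outright. The formal charges on N7 and O3 are gone on the right side. C4 is a stereocentre in the product, drawn with one configuration. Both reaction energies are taken between the separate, relaxed molecules of the two sides, the reactant side's energy being taken off the product side's; in this class two molecules become one; geometries, harmonic frequencies and energies are all computed at B3LYP-D3(BJ)/def2-SVP in the gas phase. This step's reaction energy is -35.2 kcal/mol in electronic energy and -32.3 kcal/mol with zero-point energy: a correction of +2.9 kcal/mol. Joining two molecules into one turns part of their free motion into vibrations; each vibration holds zero-point energy even at absolute zero, and the product side carries more of that energy. For the 22,029 computed steps of whatever class in which two molecules become one, the largest with 28 non-hydrogen atoms, the middle one of the corrections is +4.5 kcal/mol; four in five stay between +3.4 kcal/mol and +5.6 kcal/mol; for a step whose class is not counted, that gives: electronic reaction energy plus 4.5 kcal/mol, margin 1.1 kcal/mol. That count is mostly of cycloadditions, though, and a whole class of any kind can lie outside its margin. Set apart as this class, 71 counted steps show a median correction of +3.1 kcal/mol, with +2.5 kcal/mol to +4.1 kcal/mol for four in five; the step told here stands inside that range. To estimate the reaction energy with zero-point energy of a further step of this class, add 3.1 kcal/mol to its electronic reaction energy and allow 1.0 kcal/mol, that range's farthest reach from its median; it is the correction's spread that the margin measures: how accurate the reaction energy is at this level is another matter. Here the rule by the count of molecules yields -30.7 kcal/mol and the calculation -32.3 kcal/mol: a gap of 1.6 kcal/mol, outside that rule's margin of 1.1 kcal/mol. With the class known, -35.2 kcal/mol plus 3.1 kcal/mol comes to -32.1 kcal/mol, which leaves 0.2 kcal/mol to the computed -32.3 kcal/mol, inside the class's margin of 1.0 kcal/mol; of the two the class's rule lands nearer. This step's electronic reaction energy is better taken from ωB97M-V/def2-TZVP, which on the same geometries gives -44.0 kcal/mol.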